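`N#CC[C:1]#[N+:5][S-:8].C/[N:6]=[CH:7]/CC(F)F>>C[N:6]1[C:1](CC#N)=[N:5][S:8][C@H:7]1CC(F)F`

`FC(F)(F)[C:1]#[N+:5][S-:8].C/[N:6]=[CH:7]/CC(F)F>>C[N:6]1[C:1](C(F)(F)F)=[N:5][S:8][C@H:7]1CC(F)F`

The two reactions shown share their class: either one, taken from left to right as drawn, is a 1,3-dipolar cycloaddition of a nitrile sulfide to an imine.

The cyanomethyl member has a cyanomethyl group on C1 where the trifluoromethyl member has a trifluoromethyl group. On the left-hand side of each reaction stand two separate molecules. One is the nitrile sulfide, a chain of C1, N5 and S8 with a triple bond between C1 and N5, a formal plus charge on N5 and a formal minus charge on S8. The other is the imine, the same molecule in both members, with a double bond between N6 and C7, a methyl group on N6 and a difluoroethyl chain on C7. On the right-hand side stands one molecule, a five-membered ring of C1, N5, S8, C7 and N6, and the formal charges are gone. Two bonds are new on the right: C1-N6 forms and S8-C7 forms. No bond between two atoms is gone. C1-N5, a triple bond on the left, is a double bond in the ring, and N6-C7 drops to a single bond. The changed group sits directly on C1, an atom whose bonds change, on both sides: on the nitrile sulfide carbon on the left, on the ring carbon between N5 and N6 on the right. In the cyanomethyl member a methylene carbon stands between C1 and the cyano group; in the trifluoromethyl member the three fluorines sit on the carbon bonded to C1.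

Reactants and products keep their gas-phase structures, and the solvent model is applied to these in a single-point calculation; reaction energies are ranked with their signs, the more negative being the lower, and not ranked at 1.0 kcal/mol or less apart; for both members the reaction energy is taken between the separate, relaxed molecules of the two sides, right-hand side less left-hand side; the four reaction energies are electronic energies, computed at B3LYP-D3(BJ)/def2-SVP.

For the reaction energy in the gas phase the calculation returns -50.9 kcal/mol for the cyanomethyl member and -49.8 kcal/mol for the trifluoromethyl member: the cyanomethyl member is lower in reaction energy by 1.1 kcal/mol.

The cyanomethyl member has a reaction energy of -47.1 kcal/mol in a conductor-like polarizable continuum model of acetonitrile, the trifluoromethyl member one of -50.6 kcal/mol; the difference comes to 3.5 kcal/mol, and the lower value belongs to the trifluoromethyl member.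

The trifluoromethyl member's reaction energy less the cyanomethyl member's equals the energy of an exchange on paper, in which the trifluoromethyl member's reaction runs forwards and the cyanomethyl member's backwards.

The step from the gas phase to the conductor-like model of acetonitrile changes the reaction energy of the cyanomethyl member by +3.8 kcal/mol and that of the trifluoromethyl member by -0.8 kcal/mol; the difference reads +1.1 kcal/mol in the gas phase and -3.5 kcal/mol in the conductor-like model of acetonitrile and so changes by 4.6 kcal/mol.

In this class, where 71 pairs of 58 reactions are counted, the median shift of a reaction energy is 2.6 kcal/mol in size, the median change of a difference 1.8 kcal/mol; eight in ten differences change by 2.4 kcal/mol or less; 54 pairs can be ranked in the gas phase, and in the conductor-like model of acetonitrile the ranking is unchanged in 50, reversed in 2 and lost, as too close, in 2; the pairs counted for the class include this pair.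

For a pair of the class that was not counted, take the difference as it stands in the gas phase and use that value in the conductor-like model of acetonitrile: eight pairs out of ten stay within 2.4 kcal/mol; in 50 of the 54 ranked pairs the lower member stays the same; a difference changes by 1.8 kcal/mol in the median, a reaction energy on its own shifts by 2.6 kcal/mol: more, though not twice as much; the 2.4 kcal/mol reflects how the differences scatter, not how accurate the continuum model is.

In this pair the difference changes by 4.6 kcal/mol, outside the rule's 2.4 kcal/mol; the lower member changes: the cyanomethyl member in the gas phase, the trifluoromethyl member in the conductor-like model of acetonitrile.

How often such an estimate holds was counted on some computed cases of the class; for further cases it may hold less often.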